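`[CH:1]#[N+:8][CH2-:5].COC(=O)O[CH:4]=[CH2:2]>>COC(=O)O[C@@H:4]1[CH:1]=[N:8][CH2:5][CH2:2]1`

`[CH:1]#[N+:8][CH2-:5].N#CC[CH:4]=[CH2:2]>>N#CC[C@H:4]1[CH:1]=[N:8][CH2:5][CH2:2]1`

Read from left to right, both reactions drawn here are of one class: each is a 1,3-dipolar cycloaddition of a nitrile ylide to an alkene.

The nitrile ylide is the same molecule in both reactions: the terminal carbon C1 carries one hydrogen and is triple-bonded to the positively charged nitrogen N8, and N8 is bonded to the methylene carbon C5, which bears the formal negative charge. The alkene has the same reacting end in both reactions, with a terminal methylene carbon C2 double-bonded to C4, a carbon that carries one hydrogen and one substituent. In both reactions two new bonds form, C1-C4 and C5-C2, and no bond breaks. C4-C2 drops to a single bond, and the carbon-nitrogen triple bond of the ylide appears as a double bond in the product. The one group that is changed stands directly on C4, an atom that gains a bond. In the methoxycarbonyloxy member it is joined to C4 through an oxygen atom, which continues to a carbonyl carbon bearing a methoxy group. In the cyanomethyl member it is joined to C4 through a methylene carbon, which carries a cyano group. Each product is a five-membered ring of C4, C1, N8, C5 and C2, with a double bond between C1 and N8 and the changed group on C4.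

The level B3LYP-D3(BJ)/def2-SVP and the gas phase apply to every barrier here; at 1.0 kcal/mol or less a gap counts as too close to call; the zero of both barriers is the separated molecules; both kinds of energy are computed on one set of geometries, optimised at B3LYP-D3(BJ)/def2-SVP, with the harmonic frequencies from there; to get the zero-point-corrected energy, the harmonic vibrations' zero-point energy is added to the electronic energy.

The methoxycarbonyloxy member comes to a barrier of 4.6 kcal/mol in electronic energy, the cyanomethyl member to one of 2.4 kcal/mol; the gap is 2.2 kcal/mol, and the lower barrier is the cyanomethyl member's.

For the methoxycarbonyloxy member the barrier in the zero-point-corrected energy is 6.1 kcal/mol, for the cyanomethyl member it is 4.1 kcal/mol; between the two lies a gap of 2.0 kcal/mol, the cyanomethyl member being the lower.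

The change from electronic energy to the zero-point-corrected energy moves the methoxycarbonyloxy member's barrier by +1.5 kcal/mol and the cyanomethyl member's by +1.7 kcal/mol: the gap (the cyanomethyl member's barrier less the methoxycarbonyloxy member's) goes from -2.2 kcal/mol to -2.0 kcal/mol and so moves by 0.2 kcal/mol.

Taking the counted pairs of the class together, 84 pairs of 96 reactions, by size, the median move is 1.3 kcal/mol for a barrier and 0.1 kcal/mol for a gap, and eight gaps of ten move by 0.3 kcal/mol or less; the order that is called in electronic energy, in 57 pairs, stands in the zero-point-corrected energy in 56, is turned round in none and is too close to call in 1; this pair is among those counted.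

For a further pair of this class, carry the gap over from electronic energy to the zero-point-corrected energy unchanged and allow 0.3 kcal/mol, which covers eight cases of ten; a barrier by itself moves by 1.3 kcal/mol in the median, at least twice as far as a gap (0.1 kcal/mol); how true the harmonic treatment is lies outside these numbers.

With 0.2 kcal/mol, the move of this pair's gap lies within the allowance of 0.3 kcal/mol; and the order stands: the lower barrier is the cyanomethyl member's in electronic energy and in the zero-point-corrected energy.

How often such an estimate holds was counted on some computed cases of the class; for further cases it may hold less often.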